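Read the step as drawn: `c1ccc([C:2]#[N+:6][CH2-:3])cc1.COC(=O)C[C:1]#[CH:7]>>COC(=O)C[C:1]1=[CH:7][CH2:3][N:6]=[C:2]1c1ccccc1`. A phenyl ring sits on C2, and N6 links C2 to the methylene end C3, with a formal positive charge on N6 and a formal negative charge on C3. On the other partner, C7 is the terminal alkyne carbon with its hydrogen, and C1 bears a methylene group that leads to a methyl ester. Two bonds form, C2-C1 and C3-C7. The product holds a five-membered ring.

As drawn, from left to right, this step is a 1,3-dipolar cycloaddition of a nitrile ylide to an alkyne.

What should one expect of such a pair? The forecaster reasoned that this ylide is a high-energy dipole with frontier orbitals close to those of a simple alkyne. It thought that the gas phase should leave the charge-separated reactant unstabilized by any solvent. The ester was thought to be insulated from C1 by the methylene, with only a mild inductive pull on the alkyne. The forecaster concluded that the climb should be easy. For the whole step, the forecaster reasoned that two pi bonds should give way to two sigma bonds and that the charge separation of the ylide should vanish. It concluded that the step should run strongly downhill.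

Before any of this can be tested, one must fix what a barrier means here: unless the sentence names something else, read every energy as electronic energy at ωB97M-V/def2-TZVP on geometries from B3LYP-D3(BJ)/def2-SVP in the gas phase and every barrier as measured from the separated molecules. How high, then, is the saddle point? The calculation finds a barrier of 5.4 kcal/mol above the separated molecules, in electronic energy at ωB97M-V/def2-TZVP//B3LYP-D3(BJ)/def2-SVP in the gas phase. The blind forecast of 6.0 kcal/mol for the barrier in electronic energy above the separated molecules at ωB97M-V/def2-TZVP//B3LYP-D3(BJ)/def2-SVP in the gas phase came out 0.6 kcal/mol too high, which counts as a hit.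

But is bare electronic energy the right quantity? Next stands a barrier of 6.4 kcal/mol above the separated molecules, in electronic energy with zero-point energy at ωB97M-V/def2-TZVP//B3LYP-D3(BJ)/def2-SVP in the gas phase. After it comes a barrier of 6.0 kcal/mol above the separated molecules, in enthalpy at ωB97M-V/def2-TZVP//B3LYP-D3(BJ)/def2-SVP in the gas phase.

What does a rate constant need? The free energy of activation is the gap in Gibbs free energy between the saddle point and its starting point, the quantity that enters the rate constant of transition-state theory. Here the calculation shows a barrier of 20.1 kcal/mol above the separated molecules, in free energy (harmonic, 1 atm) at ωB97M-V/def2-TZVP//B3LYP-D3(BJ)/def2-SVP in the gas phase. Does the handling of the low modes matter? Their treatment brings a barrier of 20.7 kcal/mol above the separated molecules, in free energy (low modes after Grimme, 1 atm) at ωB97M-V/def2-TZVP//B3LYP-D3(BJ)/def2-SVP in the gas phase. And the standard state? Its change brings a barrier of 18.2 kcal/mol above the separated molecules, in free energy (harmonic, 1 M) at ωB97M-V/def2-TZVP//B3LYP-D3(BJ)/def2-SVP in the gas phase. With both changes the count ends at a barrier of 18.8 kcal/mol above the separated molecules, in free energy (low modes after Grimme, 1 M) at ωB97M-V/def2-TZVP//B3LYP-D3(BJ)/def2-SVP in the gas phase.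

Is the separated pair the right zero, though? The two partners form a complex at the reactant end of the path, and that minimum is a starting point of its own. Counted from there, the saddle point has a barrier of 13.6 kcal/mol above the complex of the two partners, in electronic energy at ωB97M-V/def2-TZVP//B3LYP-D3(BJ)/def2-SVP in the gas phase. The same complex carries a barrier of 15.1 kcal/mol above the complex of the two partners, in free energy (low modes after Grimme, 1 M) at ωB97M-V/def2-TZVP//B3LYP-D3(BJ)/def2-SVP in the gas phase. How far apart do the two zeros lie? Counted from the complex of the two partners the barrier in electronic energy at B3LYP-D3(BJ)/def2-SVP in the gas phase is 10.1 kcal/mol higher than counted from the separated molecules. One caution: in a basis of this size each partner borrows the other's basis functions once the two are close, which lowers the complex and the transition state by a few kcal/mol against the separated molecules (basis-set superposition).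

What does the step release? The path ends with a -89.1 kcal/mol reaction energy between the minima at the two ends of the path, in electronic energy at ωB97M-V/def2-TZVP//B3LYP-D3(BJ)/def2-SVP in the gas phase. The same minima show a -84.0 kcal/mol reaction energy between the minima at the two ends of the path, in electronic energy at B3LYP-D3(BJ)/def2-SVP in the gas phase. The separate molecules show a -97.3 kcal/mol reaction energy between the separate, relaxed molecules of the two sides, in electronic energy at ωB97M-V/def2-TZVP//B3LYP-D3(BJ)/def2-SVP in the gas phase. The blind forecast of -72.0 kcal/mol for the reaction energy in electronic energy between the separate, relaxed molecules of the two sides at ωB97M-V/def2-TZVP//B3LYP-D3(BJ)/def2-SVP in the gas phase came out 25.3 kcal/mol too high.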